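Two bonds are at issue in `Clc1ccc([NH2:4])cc1.CC=[C:5]=[O:8]>>C/C=[C:5](/[NH2+:4]c1ccc(Cl)cc1)[O-:8]`: N4-C5 forms, and C5-O8 drops to a single bond. As drawn, N4 ends with a formal positive charge and O8 with a formal negative charge, while C5 keeps its double bond to the carbon that bears the methyl group. The chlorine-bearing ring stands outside these bond changes. As drawn, from left to right, this step is a binding step of an addition of a nitrogen nucleophile to a heterocumulene (the nitrogen binds to the middle carbon and the zwitterion forms).

How high is the barrier of this step? One saddle point can be quoted with several numbers, all of them correct, and two questions stay open. Which kind of energy does a given number carry, and from which starting point is it counted?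

To fix the terms of the discussion, unless something else is named, an energy here is an electronic energy at ωB97M-V/def2-TZVP on geometries from B3LYP-D3(BJ)/ma-def2-SVP (with p functions on hydrogen) in a conductor-like polarizable continuum model of tetrahydrofuran, and a barrier is counted from the separated molecules; the geometries were optimised in that medium too. On that convention the saddle point carries a barrier of 2.7 kcal/mol in electronic energy above the separated molecules at ωB97M-V/def2-TZVP//B3LYP-D3(BJ)/ma-def2-SVP (with p functions on hydrogen) in a conductor-like polarizable continuum model of tetrahydrofuran.

The vibrations enter next. With them, the count yields a barrier of 4.8 kcal/mol in electronic energy with zero-point energy above the separated molecules at ωB97M-V/def2-TZVP//B3LYP-D3(BJ)/ma-def2-SVP (with p functions on hydrogen) in a conductor-like polarizable continuum model of tetrahydrofuran. The next kind of energy brings a barrier of 4.3 kcal/mol in enthalpy above the separated molecules at ωB97M-V/def2-TZVP//B3LYP-D3(BJ)/ma-def2-SVP (with p functions on hydrogen) in a conductor-like polarizable continuum model of tetrahydrofuran. The saddle point then shows a barrier of 16.2 kcal/mol in free energy (harmonic, 1 atm) above the separated molecules at ωB97M-V/def2-TZVP//B3LYP-D3(BJ)/ma-def2-SVP (with p functions on hydrogen) in a conductor-like polarizable continuum model of tetrahydrofuran.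

The treatment of low modes after Grimme gives each vibration an entropy between that of a harmonic oscillator and that of a free rotor, nearer the rotor the softer the vibration, and it leaves zero-point energy and enthalpy harmonic. Under that treatment the saddle point has a barrier of 17.5 kcal/mol in free energy (low modes after Grimme, 1 atm) above the separated molecules at ωB97M-V/def2-TZVP//B3LYP-D3(BJ)/ma-def2-SVP (with p functions on hydrogen) in a conductor-like polarizable continuum model of tetrahydrofuran.

One setting of the free energy remains, the standard state. On the other standard state, the harmonic treatment yields a barrier of 14.3 kcal/mol in free energy (harmonic, 1 M) above the separated molecules at ωB97M-V/def2-TZVP//B3LYP-D3(BJ)/ma-def2-SVP (with p functions on hydrogen) in a conductor-like polarizable continuum model of tetrahydrofuran. The treatment after Grimme, on that standard state, yields a barrier of 15.6 kcal/mol in free energy (low modes after Grimme, 1 M) above the separated molecules at ωB97M-V/def2-TZVP//B3LYP-D3(BJ)/ma-def2-SVP (with p functions on hydrogen) in a conductor-like polarizable continuum model of tetrahydrofuran.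

All of these numbers share one starting point. The reactant end of the path is a starting point of its own. What does the count look like from there? The saddle point has a barrier of 5.5 kcal/mol in electronic energy above the complex of the two partners at ωB97M-V/def2-TZVP//B3LYP-D3(BJ)/ma-def2-SVP (with p functions on hydrogen) in a conductor-like polarizable continuum model of tetrahydrofuran. The harmonic count gives a barrier of 10.5 kcal/mol in free energy (harmonic, 1 M) above the complex of the two partners at ωB97M-V/def2-TZVP//B3LYP-D3(BJ)/ma-def2-SVP (with p functions on hydrogen) in a conductor-like polarizable continuum model of tetrahydrofuran. The treatment after Grimme gives a barrier of 9.1 kcal/mol in free energy (low modes after Grimme, 1 M) above the complex of the two partners at ωB97M-V/def2-TZVP//B3LYP-D3(BJ)/ma-def2-SVP (with p functions on hydrogen) in a conductor-like polarizable continuum model of tetrahydrofuran.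

How far apart do the two starting points lie? Counted from the complex of the two partners the barrier in electronic energy at B3LYP-D3(BJ)/ma-def2-SVP (with p functions on hydrogen) in a conductor-like polarizable continuum model of tetrahydrofuran is 3.6 kcal/mol higher than counted from the separated molecules. The depth of the complex is no sharp number here: in a double-zeta basis close partners borrow each other's basis functions, and that lowers both the complex and the transition state by a few kcal/mol against the separated molecules.

Where does the step lead? The path has a reaction energy of 2.3 kcal/mol in electronic energy between the minima at the two ends of the path at B3LYP-D3(BJ)/ma-def2-SVP (with p functions on hydrogen) in a conductor-like polarizable continuum model of tetrahydrofuran. It also has a reaction energy of 4.4 kcal/mol in electronic energy between the minima at the two ends of the path at ωB97M-V/def2-TZVP//B3LYP-D3(BJ)/ma-def2-SVP (with p functions on hydrogen) in a conductor-like polarizable continuum model of tetrahydrofuran.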